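`CC(=O)[CH:9]=[N+:4]=[N-:3].CC(C)C[C:1]#[CH:5]`

Notes to self on this step. C9 sits at the carbon end of the diazo unit, carrying an acetyl group and one hydrogen, with N4 next to it and N3 as the terminal nitrogen. The alkyne has a bare terminal carbon, C5, with its hydrogen, while C1 carries the isobutyl chain. The step as drawn: `CC(=O)[CH:9]=[N+:4]=[N-:3].CC(C)C[C:1]#[CH:5]>>CC(=O)[C@@H:9]1[N:4]=[N:3][C:1](CC(C)C)=[CH:5]1`. The step drawn here, read from left to right, is a 1,3-dipolar cycloaddition of a diazo compound to an alkyne. Two bonds form, C9-C5 and N3-C1, and the product `CC(=O)[C@H:9]1[CH:5]=[C:1](CC(C)C)[N:3]=[N:4]1` has a five-membered ring. C9-N4 drops to a single bond, and C5-C1 is drawn triple on the left and double on the right.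

The forecaster reasoned that the acetyl group pulls electron density off C9 and makes the dipole less nucleophilic. It thought that an alkyne with only an alkyl chain would offer no strong donor-acceptor match. The forecaster expected a barrier somewhat above that of a simple unsubstituted diazo compound adding to an alkyne. The isobutyl chain on C1 should add only a small penalty at the new N3-C1 bond. For the overall energy, the forecaster reasoned that swapping one carbon-carbon pi bond and the delocalised pi system of the dipole for two new sigma bonds should pay strongly. The forecaster expected two costs against that: lost conjugation between the acetyl group and C9 when C9 turns tetrahedral, and a ring with two adjacent nitrogens that should get no special stabilisation. It concluded that the reaction should be clearly exothermic but short of extreme.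

Now the numbers. Convention for everything below: the level is ωB97M-V/def2-TZVP//B3LYP-D3(BJ)/def2-SVP in the gas phase, the energies are given in electronic energy and a barrier is counted from the separated molecules, unless something else is named. The climb comes out as a barrier of 18.5 kcal/mol above the separated molecules, in electronic energy at ωB97M-V/def2-TZVP//B3LYP-D3(BJ)/def2-SVP in the gas phase. The blind forecast of 21.0 kcal/mol for the barrier in electronic energy above the separated molecules at ωB97M-V/def2-TZVP//B3LYP-D3(BJ)/def2-SVP in the gas phase turned out 2.5 kcal/mol too high.

Now the level of theory, same saddle point throughout. On the geometries optimised at B3LYP-D3(BJ)/def2-SVP, the saddle point's and those of the minima on both sides, the barrier in electronic energy above the separated molecules in the gas phase comes to 15.0 kcal/mol at B3LYP-D3(BJ)/def2-SVP, 18.4 kcal/mol at M06-2X/6-311+G(d,p), 16.8 kcal/mol at M06-2X/6-31G(d), 16.2 kcal/mol at PBE0-D3(BJ)/def2-TZVP and 18.5 kcal/mol at ωB97M-V/def2-TZVP.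

Next, the shifts against the level that made the geometries. For the first comparison, with B3LYP-D3(BJ)/def2-SVP as the reference, PBE0-D3(BJ)/def2-TZVP//B3LYP-D3(BJ)/def2-SVP gives a barrier, counted from the separated molecules, that is 1.2 kcal/mol higher, in electronic energy in the gas phase. The second one: with B3LYP-D3(BJ)/def2-SVP as the reference, M06-2X/6-31G(d)//B3LYP-D3(BJ)/def2-SVP gives a barrier, counted from the separated molecules, that is 1.8 kcal/mol higher, in electronic energy in the gas phase. And the third: with B3LYP-D3(BJ)/def2-SVP as the reference, M06-2X/6-311+G(d,p)//B3LYP-D3(BJ)/def2-SVP gives a barrier, counted from the separated molecules, that is 3.4 kcal/mol higher, in electronic energy in the gas phase.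

Where the step leads, then. The step has a reaction energy of -49.4 kcal/mol between the separate, relaxed molecules of the two sides, in electronic energy at ωB97M-V/def2-TZVP//B3LYP-D3(BJ)/def2-SVP in the gas phase. The blind forecast of -38.0 kcal/mol for the reaction energy in electronic energy between the separate, relaxed molecules of the two sides at ωB97M-V/def2-TZVP//B3LYP-D3(BJ)/def2-SVP in the gas phase turned out 11.4 kcal/mol too high. Its path shows a reaction energy of -44.2 kcal/mol between the minima at the two ends of the path, in electronic energy at ωB97M-V/def2-TZVP//B3LYP-D3(BJ)/def2-SVP in the gas phase. The calculation also has a reaction energy of -39.7 kcal/mol between the minima at the two ends of the path, in electronic energy at B3LYP-D3(BJ)/def2-SVP in the gas phase.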